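Let us be clear about what the forecaster could see. It had the two reactants, `NC(=O)O` and `C=C`, the two products, `O=CO` and `C=CN`, and the list of bonds that change. It had no geometry of the saddle point and no energy of any kind. You are in the same position for a moment, so look at the labelled reaction with me: `O=[C:2](O)[NH2:3].C=[CH2:4]>>O=[CH:2]O.C=[CH:4][NH2:3]`.

What can you read off the drawing? In the reactants, N3 is the amino nitrogen bonded to C2, and C2 also carries a carbonyl oxygen and a hydroxyl group. H4 is bonded to C4 of the alkene. In the products the partners are exchanged. C2-N3 breaks and C4-H4 breaks. N3-C4 forms and C2-H4 forms. How many atoms take part? Four, and they make up a ring of four atoms at the transition state.

Now the forecast. The forecaster reasoned that a hydrogen and an amino group would have to be handed between two carbons in one tight ring with poor overlap. It reasoned that the nitrogen would have to give up its conjugation with the carbonyl group, and that the alkene would offer only weak help. The forecaster thought that the carbonyl and hydroxyl groups on the acid carbon could ease the approach of the hydrogen, but that this would not remove the basic difficulty of the ring. From this it expected a barrier well above that of any polar alternative in several steps. The forecaster judged that the bonds given up and the bonds made would roughly balance in energy. A balanced exchange should then have its transition state near the middle, and both bonds to nitrogen should be stretched to roughly equal partial-bond lengths.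

What does the saddle point look like? The calculation gives 1.69 Å for C2-H4 and 1.52 Å for N3-C4 and 1.30 Å for C4-H4 and 1.57 Å for C2-N3 at the transition state. Lengths are one view of the four bonds, and you want a second one. A word on terms: by bond order is meant the Wiberg bond order in the IAO basis, by charge the IAO charge, at B3LYP-D3(BJ)/def2-SVP on the data set's geometries. On the two bonds that form: the bond order of N3-C4 at the transition state, 0.86, is larger than that of C2-H4, 0.23. On the two bonds that break: the bond order of C4-H4 at the transition state, 0.58, is smaller than that of C2-N3, 0.74. How far has each bond to nitrogen come? Here N3-C4 has made 74% of its change in bond order at the transition state, and C2-N3 has made 38% of its change in bond order. For the four bonds as a group, on average the four forming and breaking bonds stand at 44% of their change in bond order.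

How high is the saddle point? You need the convention of the energies now: what follows is electronic energy at B3LYP-D3/TZVP in the gas phase wherever nothing else is named, with each barrier counted from the separate reactants, each as the data set optimised it on its own. The saddle point and the energies, at B3LYP-D3/TZVP, come from the RGD1 data set, which assigned the saddle point to this reaction with a trained classifier and reports no path followed from it at a DFT level; ours, on the data set's geometries, are the bond orders and charges, at B3LYP-D3(BJ)/def2-SVP. For the forward direction the calculation gives a barrier of 79.6 kcal/mol in electronic energy at B3LYP-D3/TZVP in the gas phase (above the separate reactants, each as the data set optimised it on its own). Between the two sides it gives a reaction energy of 9.7 kcal/mol in electronic energy at B3LYP-D3/TZVP in the gas phase (between the molecules of the two sides, each as the data set optimised it on its own). At this level the calculation puts the reaction further uphill than the rough balance that was forecast. For the way back it gives a reverse barrier of 69.9 kcal/mol in electronic energy at B3LYP-D3/TZVP in the gas phase (above the separate products, each as the data set optimised it on its own).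

Now take the items one at a time. On the height: the blind forecast of 78.0 kcal/mol for the barrier in electronic energy at B3LYP-D3/TZVP in the gas phase (above the separate reactants, each as the data set optimised it on its own) came out 1.6 kcal/mol too low, which counts as a hit. On the place of the transition state: the blind forecast that the transition state would be central holds: the saddle point is central. On the bond to nitrogen that forms: the blind forecast of 1.95 Å for N3-C4 at the transition state came out 0.43 Å too long. On the bond to nitrogen that breaks: the forecast of 1.95 Å for C2-N3 came out 0.38 Å too long. A second calculation, at the more reliable ωB97M-V/def2-TZVP//B3LYP-D3(BJ)/def2-SVP and with each molecule at its lowest located minimum, gives this step a forward barrier of 92.8 kcal/mol.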